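I begin at the reactant end, with the two partners exactly as drawn. The reaction is `C[C:5](=O)[CH:6](C)C.N/[CH:8]=[CH:4]\O>>C[C:5](=O)[CH:4](O)[CH:8](N)[CH:6](C)C`. On the left stands a ketone. C5 is the carbonyl carbon. It carries the oxygen and a methyl group, and it is bonded to C6. C6 carries two methyl groups. Next to it stands the second partner, a two-carbon alkene. C8 bears the amino group, C4 bears the hydroxyl group, and the two are joined by a double bond.

Now the right side. I walk along the chain. A methyl group, then C5 with its oxygen, then C4 with the hydroxyl group, then C8 with the amino group, then C6 with its two methyl groups. So C5 has traded its partner. It held C6 and now it holds C4. C6 now holds C8.

I write the changes down. C6-C5 breaks. C5-C4 is a new bond. C6-C8 is a new bond. C4-C8 drops to a single bond. Two bonds form and one breaks, and the two alkene carbons end up inside the chain of the ketone. C4, C5, C6 and C8 are the reacting atoms, and at the transition state they form a ring of four atoms.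

That leaves me three things to settle. How high is the barrier? Where on the path does the transition state lie? And do the bonds change together or one after the other?

I need two conventions in place. What follows is electronic energy at B3LYP-D3(BJ)/def2-SVP in the gas phase wherever nothing else is named, with each barrier counted from the complex of the two partners. Bond orders are Wiberg bond orders in the IAO basis and charges are IAO charges.

I go to the reactant side of the stretch and look at three contacts: C6 to C8, C5 to C4, and the bond C6-C5 that has to go. 1% into the stretch of the path in which the bonds change, the electronic energy at B3LYP-D3(BJ)/def2-SVP in the gas phase stands at 15.2 kcal/mol above the complex of the two partners; C6-C8 is 3.06 Å long (bond order 0.00), C5-C4 is 2.35 Å long (0.14), C6-C5 is 1.55 Å long (0.96). I note those values and move on.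

Now I want the saddle point. Where is it? The transition state lies at 55% of the stretch of the path in which the bonds change. I also want that place judged by the bonds themselves. Judged by how far the bond changes have come, the transition state is central.

How high is that summit? I commit to its height. The calculation gives a 52.4 kcal/mol barrier in electronic energy above the complex of the two partners at B3LYP-D3(BJ)/def2-SVP in the gas phase. Beside it comes a 56.3 kcal/mol barrier in electronic energy above the complex of the two partners at ωB97M-V/def2-TZVP//B3LYP-D3(BJ)/def2-SVP in the gas phase.

Now the sequence. Along the path C6-C8 lags behind C5-C4, and along the path C5-C4 changes before C6-C5. I want a mark for each bond on one common scale. C5-C4 reaches half of its change at 28% of the stretch of the path in which the bonds change, C6-C5 reaches half of its change at 56% of that stretch, and C6-C8 reaches half of its change at 72% of that stretch.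

Last I look at the same three contacts at the summit itself. 55% into the stretch of the path in which the bonds change, the electronic energy at B3LYP-D3(BJ)/def2-SVP in the gas phase stands at 52.4 kcal/mol above the complex of the two partners; C6-C8 is 2.54 Å long (bond order 0.18), C5-C4 is 1.59 Å long (0.83), C6-C5 is 2.03 Å long (0.52). At 55% of that stretch the path is not yet at its end: the energy there lies 63.9 kcal/mol above the minimum at the product end of the path. The step shows a reaction energy in electronic energy between the minima at the two ends of the path at B3LYP-D3(BJ)/def2-SVP in the gas phase that comes to -11.5 kcal/mol.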